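What did the forecaster have in front of it? It had the structures, the bonds that change, the level and the medium; it had no energy, no distance and no charge from the calculation. Let us stand where it stood and draw the step on the board: `O=c1o[cH:5][cH:3][cH:6][c:2]1Cl.c1coc([C:7]#[CH:9])n1>>O=C1O[C@H:5]2[CH:3]=[CH:6][C@:2]1(Cl)[CH:9]=[C:7]2c1ncco1`. As drawn, from left to right, this step is a Diels-Alder reaction of a 2-pyrone with an alkyne. Partner A is `O=c1o[cH:5][cH:3][cH:6][c:2]1Cl`, which bears C2, C3, C5 and C6, and partner B is `[CH:9]#[C:7]c1ncco1`, which bears C7 and C9.

We begin by reading the drawing. C2 carries the chlorine and is bonded to the lactone carbonyl carbon, while C5 is bonded to the ring oxygen. C7 carries the oxazole ring and C9 carries a hydrogen. Two bonds form, C2-C9 and C5-C7, and the drawn product has a double bond between C3 and C6 and another between C7 and C9.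

The forecaster reasoned from these features alone. The forecaster reasoned that the ring of partner A would have to give up much of its delocalization. It thought that the triple bond of partner B would have to bend, and that the oxazole ring would help only a little. The forecaster concluded that these costs would set the height of the barrier. For the lengths, the forecaster mistook C2 for the more electrophilic end of partner A, which in this pyrone is C5. It expected C9 to be the easier alkyne carbon to reach, with only a hydrogen on it. It expected C2-C9 to be the shorter forming bond. It expected C5-C7 to be the longer one because C7 would carry the oxazole ring. The forecaster concluded that the transition state would be central.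

Now we turn to the calculation, and we start with the height of the climb. Barriers are counted from the separated molecules; unless something else is named they are given in electronic energy, in the gas phase, at ωB97M-V/def2-TZVP//B3LYP-D3(BJ)/def2-SVP. How is the cost shared between the two molecules? The electronic distortion energy of partner A at B3LYP-D3(BJ)/def2-SVP in the gas phase, 18.6 kcal/mol, is larger than that of partner B, 13.1 kcal/mol. With the interaction of the two partners included, the 18.6 kcal/mol of electronic energy to distort partner A, the 13.1 kcal/mol of electronic energy to distort partner B and the electronic interaction energy of -18.3 kcal/mol between them add up to the barrier of 13.4 kcal/mol in electronic energy above the separated molecules at B3LYP-D3(BJ)/def2-SVP in the gas phase. The barrier we carry forward is a barrier of 17.7 kcal/mol in electronic energy above the separated molecules at ωB97M-V/def2-TZVP//B3LYP-D3(BJ)/def2-SVP in the gas phase. The blind forecast of 24.0 kcal/mol for the barrier in electronic energy above the separated molecules at ωB97M-V/def2-TZVP//B3LYP-D3(BJ)/def2-SVP in the gas phase was 6.3 kcal/mol too high. Over the whole step, the calculation gives a reaction energy of -44.5 kcal/mol in electronic energy between the separate, relaxed molecules of the two sides at ωB97M-V/def2-TZVP//B3LYP-D3(BJ)/def2-SVP in the gas phase.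

Which pair of frontier orbitals stands closest? The gap from the HOMO of partner B to the LUMO of partner A at B3LYP-D3(BJ)/def2-SVP, 4.7 eV, is smaller than the gap from the HOMO of partner A to the LUMO of partner B at B3LYP-D3(BJ)/def2-SVP, 5.4 eV.

Next we look at the path and its geometry. The path runs in one stage, and the saddle point on it has a single imaginary frequency of 484i cm-1. Take the bond at C2: the optimised structure has C2-C9 at 2.25 Å at the transition state. The forecast of 2.20 Å for C2-C9 was 0.05 Å too short, which counts as a hit. At the other end of partner A, the computed geometry has C5-C7 at 2.17 Å. The forecast of 2.32 Å for C5-C7 was 0.15 Å too long, which counts as a hit. Side by side, C5-C7 at the transition state, 2.17 Å, is shorter than C2-C9, 2.25 Å. The forecast that C2-C9 would be the shorter forming bond does not hold. For scale, the path finishes with C2-C9 at 1.52 Å at the product end of the path and C5-C7 at 1.52 Å.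

How far have the electrons moved at the saddle point? The bond orders are of Wiberg's kind, in the IAO basis and the charges are IAO charges, at B3LYP-D3(BJ)/def2-SVP. Between the two molecules, partner A has given up 0.05 e of charge at the transition state, and partner B has taken up 0.05 e of charge at the transition state. Inside the ring of partner A we find a C6-C3 bond order of 1.46 at the transition state, a C2-C6 bond order of 1.36 and a C3-C5 bond order of 1.36. The alkyne of partner B stands at a C9-C7 bond order of 2.36. The forming bonds come next, with a C2-C9 bond order of 0.31 and a C5-C7 bond order of 0.34. C2-C9 has covered 31% of the way to its product bond order, and C5-C7 has covered 35% of the way to its product bond order. On average the two forming bonds stand at 33% of their change in bond order, and at the transition state, C5-C7 and C2-C9 are about equally far along. As to the place of the saddle point along the path, the blind forecast that the transition state would be central does not hold: this is an early transition state.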